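`C[C@@H:4]([C:8](O)=[O:1])[C:9](N)=O`

Look at C4 in this reaction, a carbon that carries a methyl group, one hydrogen, a carboxylic acid group and a primary amide group: `C[C@@H:4]([C:8](O)=[O:1])[C:9](N)=O>>C/[CH:4]=[C:8](\O)[O:1][C:9](N)=O`. A class here gathers steps in which the same bonds change; in this step a carbon-oxygen bond forms, a carbon-carbon bond breaks, a carbon-carbon single bond becomes a double bond and a carbon-oxygen double bond becomes a single bond; its fellow members are steps that start from one molecule, from two public data sets, recomputed here. In the steps of one class the same bonds change and the same ones share an atom; the members have at most 10 non-hydrogen atoms.

What do you have in the reactant? One open-chain molecule with two carbonyl carbons on the same carbon, and that carbon, C4, is a stereocentre as drawn. What is C8? It is the carbon of the acid group, bearing a hydroxyl group and double-bonded to O1. And C9? It is the carbon of the amide group, bearing an amino group and a carbonyl oxygen of its own, and single-bonded to C4.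

Which bonds change? C9-O1 forms and C4-C9 breaks, and C9 ends up bound to O1 in place of C4. In the same step, C4-C8 rises to a double bond and C8-O1 drops to a single bond. Where do you find the ring? At the saddle point, where the reacting atoms C4, C8, O1 and C9 form a ring of four atoms.

What is new in the product? C4 now bears only the methyl group and one hydrogen beside its double bond, C8 bears the hydroxyl group and O1, and C9 belongs to a carbamate group.

The two barriers told here count from the minimum at the reactant end of the path; in this class one molecule passes through the saddle point; all at B3LYP-D3(BJ)/def2-SVP, geometries and harmonic frequencies too, as an ideal gas at 298.15 K and 1 atm. From electronic to Gibbs free energy a barrier adds three changes: zero-point energy, thermal enthalpy, and entropy times minus the temperature. The electronic barrier of this step, 70.9 kcal/mol, becomes 68.3 kcal/mol in free energy: the correction amounts to -2.6 kcal/mol. By itself the entropy term is -0.1 kcal/mol: on one molecule's way to the saddle point, translation and nearly all rotation stay as they were. 244 steps of the class are counted: their median correction is -1.8 kcal/mol, and four of five run from -3.2 kcal/mol to -0.4 kcal/mol; this step's correction lies inside that range. With 1.8 kcal/mol taken off, the electronic barrier met the barrier in free energy within 1.4 kcal/mol in at least four of five counted steps; the same serves for a further step of the class. On this step the rule predicts 69.1 kcal/mol, the calculation finds 68.3 kcal/mol, 0.8 kcal/mol away, inside the margin.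

How often such an estimate holds was counted on some computed cases of the class; for further cases it may hold less often.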